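A chlorine on one end of the chain, a fluorine on the carbon next to that end, and a methylene group at the other end: these are the groups at and beside the reacting atoms of `F/[C:2]([CH+][CH:8]=[CH2:7])=[CH:5]\[Cl:4]>>F[C:2]1=C[CH+:8][CH2:7][C@H:5]1[Cl:4]`. The step drawn here, read from left to right, is a 4 pi electrocyclic ring closure of a pentadienyl cation.

What is the reactant? It is the open chain `[CH2:7]=[CH:8][CH+]/[C:2](F)=[CH:5]/[Cl:4]`, five carbons long. Starting at the methylene end, C7 is double-bonded to C8, and C8 is joined to an unlabelled carbon. That carbon bears one hydrogen and the formal positive charge. It is joined in turn to C2, and C2 is double-bonded to C5.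

What does each of these atoms carry? C7 bears two hydrogens and C8 bears one. C5 bears one hydrogen and the chlorine Cl4. C2, the neighbour of C5, bears the fluorine. As drawn, the fluorine and Cl4 stand on the same side of the C2-C5 double bond.

Which bonds change? One new bond forms, C7-C5, and it joins the two ends of the chain. C7-C8 drops to a single bond, and C2-C5 drops to a single bond. C5-Cl4 is drawn as a single bond on both sides of the reaction.

What is new in the product? The product `F[C:2]1=C[CH+:8][CH2:7][C@H:5]1[Cl:4]` is a ring of five carbons, closed by the new bond. C7 is now a ring methylene, and C5 is a stereocentre carrying its hydrogen and chlorine. A double bond now runs from C2, still bearing the fluorine, to the unlabelled carbon, and the formal positive charge stands on C8.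

Electronic energies in the gas phase, barriers from the reactant at its lowest located minimum; both levels on geometries from B3LYP-D3(BJ)/def2-SVP. Between M06-2X/def2-TZVP and ωB97M-V/def2-TZVP this step's barrier moves by -1.7 kcal/mol: from 13.9 kcal/mol to 12.2 kcal/mol. Over 188 steps of the class, computed alike, that change has a median of -1.2 kcal/mol; its middle eight tenths run from -1.7 kcal/mol to -0.8 kcal/mol: this step lies at the lower edge of that span. Add the class's median to a barrier at M06-2X/def2-TZVP: in eight of ten or more of these steps the sum lay within 0.5 kcal/mol of the barrier at ωB97M-V/def2-TZVP; on a next step of the class allow for as much. On this step itself 13.9 kcal/mol with the median added gives 12.7 kcal/mol, 0.5 kcal/mol from the 12.2 kcal/mol at ωB97M-V/def2-TZVP: within that allowance; with nothing added the two barriers lie 1.7 kcal/mol apart; this step is one of the 188 steps counted.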